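We change one group and nothing else. In one member the methylene beside the aldehyde carbon carries a dimethylcarbamoyl group, and in the other the same methylene carries a 2-furyl group. The dimethylcarbamoyl member reacts as drawn in `[CH2:9]=[CH:8][CH:6]=[CH2:5].CN(C)C(=O)C[CH:1]=[O:7]>>CN(C)C(=O)C[C@@H:1]1[CH2:9][CH:8]=[CH:6][CH2:5][O:7]1`. The diene `C=CC=C` is common to both members, while the aldehyde `CN(C)C(=O)CC=O` is replaced by `O=CCc1ccco1`.

Let us read the drawing. Two bonds form: C9-C1 and C5-O7. C1-O7 drops to a single bond, C8-C6 rises to a double bond, and C9-C8 and C6-C5 each drop to a single bond. The varied group sits on none of these atoms. It stands on the methylene attached to C1, one carbon away from an atom that gains a bond.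

That leaves us with several open questions. Does a change at this distance reach the barrier at all? Does it touch C9-C1, at the end of the aldehyde nearest the group? Does it touch C5-O7, at the oxygen end? Does charge on the reacting atoms differ between the members? Does the step end in the same place?

We begin with the energies. The level is ωB97M-V/def2-TZVP//B3LYP-D3(BJ)/def2-SVP in the gas phase, the energies are given in electronic energy and a barrier is counted from the separated molecules, unless something else is named. For the climb to the transition state, from the dimethylcarbamoyl member to the 2-furyl member the barrier in electronic energy above the separated molecules at ωB97M-V/def2-TZVP//B3LYP-D3(BJ)/def2-SVP in the gas phase goes down by 1.8 kcal/mol, from 25.0 kcal/mol to 23.2 kcal/mol.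

Now we put the two transition states on the board, each of them endo, with the reacting atoms in a ring of six. The charges are IAO charges and the bond orders are of Wiberg's kind, in the IAO basis, at B3LYP-D3(BJ)/def2-SVP. Looking at the position of each saddle point along its path, the transition state is central in both members.

Next we go to C1, the reacting atom attached to the varied methylene, and take C9-C1, then C5-O7, then the charges on the four atoms that carry the new bonds. The two members are about the same in the C9-C1 distance, the C5-O7 distance, the charge on C9, the charge on C5, the charge on C1 and the charge on O7, all at the transition state.

Where does each path finish? The drawn ends are `CN(C)C(=O)C[C@@H:1]1[CH2:9][CH:8]=[CH:6][CH2:5][O:7]1` and `[CH:6]1=[CH:8][CH2:9][C@@H:1](Cc2ccco2)[O:7][CH2:5]1`, each a six-membered ring holding O7, with a double bond between C8 and C6 and the varied group on the methylene attached to C1. For the whole step, the reaction energy in electronic energy between the separate, relaxed molecules of the two sides at ωB97M-V/def2-TZVP//B3LYP-D3(BJ)/def2-SVP in the gas phase for the 2-furyl member, -29.4 kcal/mol, is lower than that for the dimethylcarbamoyl member, -28.2 kcal/mol.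

We close with the method behind the geometries, where the barrier in electronic energy above the separated molecules at B3LYP-D3(BJ)/def2-SVP in the gas phase for the dimethylcarbamoyl member, 19.7 kcal/mol, is higher than that for the 2-furyl member, 18.3 kcal/mol.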